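Student: What happens in this step, bond by bond, and what margin should I keep on the barrier of a further step of its class?

Tutor: Begin with the groups on the reacting atoms, as the reaction is drawn: `CCCc1ccc(/[N:2]=[CH:1]/[C:6](C)=[N+:5]=[N-:9])cc1>>CCCc1ccc(-[n:2]2[cH:1][c:6](C)[n:5][n:9]2)cc1`. The step drawn here, read from left to right, is a ring closure of an alpha-diazoimine to a 1,2,3-triazole. N2 carries a benzene ring, and that ring bears a propyl group in the para position. N2 is doubly bonded to C1, and C1 carries one hydrogen. C1 is singly bonded to C6, which carries a methyl group. C6 is also the carbon of the diazo group: it is doubly bonded to N5, and N5 is doubly bonded to the terminal nitrogen N9. As drawn, N5 bears a formal positive charge and N9 a formal negative charge. The atoms N2, C1, C6, N5 and N9 make an open chain of five, with N2 and N9 at its two ends. The one bond that forms is N2-N9, and it joins those two ends. N2-C1 and C6-N5 drop to single bonds, and C1-C6 rises to a double bond. No bond breaks. The product holds a new five-membered ring with three nitrogens side by side. In it, N2 bears the benzene ring, C1 a hydrogen and C6 the methyl group, while N5 and N9 bear no substituent and neither carries a formal charge.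

One level throughout, B3LYP-D3(BJ)/def2-SVP, geometries and harmonic frequencies included; 298.15 K, an ideal gas at 1 atm; in this class one molecule passes through the saddle point; each barrier is taken from the minimum at the reactant end of the path. A Gibbs free energy of activation adds to the electronic barrier the changes in zero-point energy, thermal enthalpy and, times minus the temperature, entropy. This step has an electronic barrier of 6.6 kcal/mol; in free energy it stands at 7.3 kcal/mol: a correction of +0.7 kcal/mol. +1.5 kcal/mol is the entropy term by itself: translation and nearly all rotation of the single molecule carry through to the saddle point unchanged. Over 38 counted steps of the class: a median correction of +0.8 kcal/mol, +0.2 kcal/mol to +1.1 kcal/mol for four in five; this step's correction lies inside that range. To estimate a further step of this class, add 0.8 kcal/mol to its electronic barrier and expect to be within 0.6 kcal/mol, as for at least four in five counted steps. This step's own sum, 7.4 kcal/mol, misses the computed 7.3 kcal/mol by 0.1 kcal/mol: inside the margin.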